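Two cyano groups sit on one carbon of a three-membered ring, a fluorinated phenyl group sits on the ring nitrogen, and the remaining ring atom is a methylene end. The reaction as drawn is `N#C[C:5]1(C#N)[CH2:3][N:4]1c1ccccc1F>>N#C[C-:5](C#N)[N+:4](c1ccccc1F)=[CH2:3]`. The step drawn here, read from left to right, is a ring opening of an aziridine to an azomethine ylide.

Start with the reactant, a neutral molecule whose three-membered ring holds two carbons and one nitrogen. C5 is the ring carbon with the two cyano groups; it has no hydrogen, and its four bonds go to those two groups, to C3 and to N4. C3 is the methylene carbon and carries two hydrogens beside its two ring bonds. N4 is the ring nitrogen, and its third bond goes to the phenyl group. That phenyl group has one fluorine, on the ring carbon next to the one joined to N4, and hydrogens on the other four positions.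

The drawing asks for one bond to break: C5-C3, the ring bond between the two carbons. The bond between the nitrogen and the carbon with the cyano groups stays in place, as do the methylene hydrogens, both cyano groups and the fluorinated phenyl group. Nothing enters and nothing leaves, so reactant and product are isomers.

In the product the three-membered ring is gone. N4-C3 rises to a double bond, and C3 stands as a methylene end on N4. N4 now bears a formal plus charge, and C5, still holding its two cyano groups, bears a formal minus charge. These charges sit on neighbouring atoms, and the molecule as a whole stays neutral.

Barriers from the reactant at its lowest located minimum, in electronic energy, in the gas phase, on geometries optimised at B3LYP-D3(BJ)/def2-SVP. This step's barrier reads 25.9 kcal/mol at B3LYP-D3(BJ)/def2-SVP and 26.3 kcal/mol at B3LYP-D3(BJ)/def2-TZVP, a move by +0.4 kcal/mol. In its class, 57 steps computed alike, the same change comes to +0.6 kcal/mol in the median and to between 0.0 kcal/mol and +0.6 kcal/mol in eight of ten: this step lies inside that span. The barrier at B3LYP-D3(BJ)/def2-SVP with the class's median added came within 0.6 kcal/mol of the barrier at B3LYP-D3(BJ)/def2-TZVP in eight of ten or more of these steps: allow for as much on a next step of the class. For this step the sum is 26.5 kcal/mol and the barrier at B3LYP-D3(BJ)/def2-TZVP 26.3 kcal/mol: 0.2 kcal/mol apart, within the allowance. B3LYP-D3(BJ)/def2-TZVP puts this step's barrier too low: on the same geometries ωB97M-V/def2-TZVP gives 34.0 kcal/mol.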